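Study notes, start with the ring. In `CCOC(=O)[C:7]1=[CH:4][C@H:8](C)[N:3]=[N:1][CH2:9]1`, C7 carries the ethyl ester group and C8 carries a methyl group. C4 sits between them with one hydrogen, and C9 is a bare methylene end attached to C7. The two ring nitrogens form a double bond, with N3 attached to C8 and N1 attached to C9.

The step as drawn: `CCOC(=O)[C:7]1=[CH:4][C@H:8](C)[N:3]=[N:1][CH2:9]1>>CCOC(=O)[C:7](/[CH:4]=[CH:8]\C)=[CH2:9].[N:3]#[N:1]`.

As drawn, from left to right, this step is a retro-Diels-Alder loss of dinitrogen from a 3,6-dihydropyridazine to a diene.

Reading the bonds off the two sides: C8-N3 and C9-N1 break. C4-C7 drops to a single bond, while C8-C4 and C7-C9 each rise to a double bond. N1-N3 rises to a triple bond in the dinitrogen that leaves.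

The forecaster reasoned that the strength of the nitrogen triple bond should drive the reaction. It also reasoned that the diene should gain conjugation reaching into the ester carbonyl. It mistakenly thought that losing the two carbon-nitrogen single bonds should add to that drive, though breaking them costs energy. The forecaster expected much of the triple-bond strength to be felt already at the transition state. The ester group should help delocalize the partly formed pi system, and the methyl group on C8 should weaken the C8-N3 bond. Both effects should ease the climb.

Before any energy, the convention for these notes: barriers are counted from the reactant at its lowest located minimum; unless something else is named they are given in electronic energy, in the gas phase, at ωB97M-V/def2-TZVP//B3LYP-D3(BJ)/def2-SVP.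

The calculation places the saddle point at a 15.9 kcal/mol barrier in electronic energy above the reactant at its lowest located minimum at ωB97M-V/def2-TZVP//B3LYP-D3(BJ)/def2-SVP in the gas phase.

As to the climb, the blind forecast of 30.0 kcal/mol for the barrier in electronic energy above the reactant at its lowest located minimum at ωB97M-V/def2-TZVP//B3LYP-D3(BJ)/def2-SVP in the gas phase came out 14.1 kcal/mol too high.

Now up the ladder of energy kinds. Next comes a 13.9 kcal/mol barrier in electronic energy with zero-point energy above the reactant at its lowest located minimum at ωB97M-V/def2-TZVP//B3LYP-D3(BJ)/def2-SVP in the gas phase.

The enthalpy of activation is the heat content of the saddle point minus that of the reactant: electronic energy plus zero-point and thermal energy, before any entropy term.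

On that footing the calculation has a 14.1 kcal/mol barrier in enthalpy above the reactant at its lowest located minimum at ωB97M-V/def2-TZVP//B3LYP-D3(BJ)/def2-SVP in the gas phase.

The following rung holds a 13.9 kcal/mol barrier in free energy (harmonic, 1 atm) above the reactant at its lowest located minimum at ωB97M-V/def2-TZVP//B3LYP-D3(BJ)/def2-SVP in the gas phase.

With the low modes handled separately, the figure is a 13.8 kcal/mol barrier in free energy (low modes after Grimme, 1 atm) above the reactant at its lowest located minimum at ωB97M-V/def2-TZVP//B3LYP-D3(BJ)/def2-SVP in the gas phase.

The standard state comes last: a 13.9 kcal/mol barrier in free energy (harmonic, 1 M) above the reactant at its lowest located minimum at ωB97M-V/def2-TZVP//B3LYP-D3(BJ)/def2-SVP in the gas phase and a 13.8 kcal/mol barrier in free energy (low modes after Grimme, 1 M) above the reactant at its lowest located minimum at ωB97M-V/def2-TZVP//B3LYP-D3(BJ)/def2-SVP in the gas phase.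

Where does the step lead? The path ends at a -34.5 kcal/mol reaction energy in electronic energy between the minima at the two ends of the path at ωB97M-V/def2-TZVP//B3LYP-D3(BJ)/def2-SVP in the gas phase.

A second figure for the same path is a -30.1 kcal/mol reaction energy in electronic energy between the minima at the two ends of the path at B3LYP-D3(BJ)/def2-SVP in the gas phase.

The last entry in these notes is a -33.0 kcal/mol reaction energy in electronic energy between the separate, relaxed molecules of the two sides at ωB97M-V/def2-TZVP//B3LYP-D3(BJ)/def2-SVP in the gas phase.

The blind forecast of -42.0 kcal/mol for the reaction energy in electronic energy between the separate, relaxed molecules of the two sides at ωB97M-V/def2-TZVP//B3LYP-D3(BJ)/def2-SVP in the gas phase came out 9.0 kcal/mol too low.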